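In `C[Si](C)(C)C[CH2:3][C:7]Cl>>C[Si](C)(C)C/[CH:3]=[CH:7]/Cl`, H3-C7 forms and H3-C3 breaks. The step drawn here, read from left to right, is a 1,2-shift of hydrogen in a singlet carbene.

The reactant is a neutral, open-chain carbene that carries a silicon atom. Silicon bears three methyl groups and a methylene carbon; that methylene carbon is bonded to C3, and C3 is bonded to C7. C3 has four bonds as drawn: one to the methylene carbon, one to C7, one to H3 and one to a second hydrogen. C7 is the carbene carbon. It has two bonds as drawn, one to C3 and one to chlorine, and it carries no hydrogen. The reacting atoms are thus C3, C7 and H3, and the hydrogen that moves starts on the carbon next to the carbene carbon. The atom that receives H3 is the one that bears chlorine. One methylene carbon stands between silicon and C3, so silicon is bonded to neither reacting carbon. In this step H3-C3 breaks, H3-C7 forms, and C3-C7 rises to a double bond. The bonds to chlorine and to silicon are present in both structures and take no part in the change, and neither structure has a ring or a formal charge. The product is an alkene with C3-C7 as its new double bond: C3 now bears one hydrogen and the methylene carbon, C7 bears the former H3 and chlorine, and chlorine and the methylene carbon are drawn trans across that bond.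

Geometries from B3LYP-D3(BJ)/def2-SVP; on them electronic energies in the gas phase, barriers from the reactant at its lowest located minimum. Between B3LYP-D3(BJ)/def2-SVP and ωB97M-V/def2-TZVP this step's barrier moves by -1.2 kcal/mol: from 7.5 kcal/mol to 6.3 kcal/mol. That move has a median of +0.8 kcal/mol in its class (117 steps computed alike) and runs from -0.7 kcal/mol to +2.2 kcal/mol in eight of ten: this step lies under the lower end of that span. In eight of ten or more of these steps the class's median, added to the barrier at B3LYP-D3(BJ)/def2-SVP, gave the barrier at ωB97M-V/def2-TZVP to within 1.5 kcal/mol: on a next step of the class computed alike allow for that much. On this step itself 7.5 kcal/mol with the median added gives 8.3 kcal/mol, 2.0 kcal/mol from the 6.3 kcal/mol at ωB97M-V/def2-TZVP: outside that allowance; without the median added the miss is 1.2 kcal/mol; this step is itself among the 117 steps counted.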